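`COC(=O)C[C@@:4]12C[C@H](C)[C@@H:1]([N:3]=[N:7]1)[N:5]=[N:9]2`

Two bonds have to break, C4-N9 and N5-C1, and no bond between new partners has to be made: `COC(=O)C[C@@:4]12C[C@H](C)[C@@H:1]([N:3]=[N:7]1)[N:5]=[N:9]2>>COC(=O)C[C:4]1=[N:7][N:3]=[CH:1][C@@H](C)C1.[N:5]#[N:9]`.

As drawn, from left to right, this step is a retro-Diels-Alder loss of dinitrogen from the bridged adduct of an azine and an alkene or allene.

Read the reactant `COC(=O)C[C@:4]12C[C@H](C)[C@H:1]([N:5]=[N:9]1)[N:3]=[N:7]2` as a bicyclic cage with two bridgeheads, C4 and C1. Three bridges join them: N3 and N7, doubly bonded to each other; N5 and N9, doubly bonded as well; and a two-carbon bridge with a methyl group on the carbon next to C1. C4 also carries a methylene group that leads to the methyl ester, and C1 carries a hydrogen. N9 is bonded to C4 and N5 to C1, so the bridge of N5 and N9 is held in the cage by exactly the two bonds that have to break.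

With both bonds gone, N5 and N9 leave as `N#N`. Of the four nitrogens, N3 and N7 stay behind, still bonded to each other, in the six-membered ring of `COC(=O)C[C:4]1=[N:7][N:3]=[CH:1][C@@H](C)C1`, which is made of C4, N7, N3, C1 and the two carbons of the old bridge. In that ring C4-N7 rises to a double bond, C1-N3 rises to a double bond, and N3-N7 drops to a single bond. The ester group and the methyl group are drawn alike on both sides.

Two conventions are needed to follow the path. The level is B3LYP-D3(BJ)/def2-SVP in the gas phase, the energies are given in electronic energy and a barrier is counted from the minimum at the reactant end of the path, unless something else is named. By bond order is meant the Wiberg bond order in the IAO basis, by charge the IAO charge.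

Take the bonds C4-N9 and N5-C1 at a point on the climb. 26% of the way along the stretch of the path in which the bonds change, the electronic energy at B3LYP-D3(BJ)/def2-SVP in the gas phase lies 9.8 kcal/mol above the minimum at the reactant end of the path; C4-N9 measures 1.80 Å (bond order 0.60), N5-C1 measures 1.76 Å (0.64).

Where on this stretch does the transition state lie? The transition state lies at 30% of the stretch of the path in which the bonds change.

How high is the barrier at that saddle point? The calculation finds a barrier that comes to 10.1 kcal/mol above the minimum at the reactant end of the path, in electronic energy at B3LYP-D3(BJ)/def2-SVP in the gas phase. Beside it stands a barrier that comes to 13.0 kcal/mol above the minimum at the reactant end of the path, in electronic energy at ωB97M-V/def2-TZVP//B3LYP-D3(BJ)/def2-SVP in the gas phase.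

How far have the two breaking bonds moved at the saddle point? At the transition state the two breaking bonds stand, on average, at 43% of their change in bond order; under 40% counts as early and over 60% as late, so it is central; the per cent of the stretch measures something else, the place on the way.

Do C4-N9 and N5-C1 change together, or does one go ahead of the other? Along the path C4-N9 and N5-C1 change together. Along the stretch, C4-N9 has made half of its change by 34% of the stretch of the path in which the bonds change, and N5-C1 has made half of its change by 36% of that stretch. For the whole step, the path has a single stage.

C4-N9 and N5-C1 are again the bonds to read, now on the product side of the transition state. 76% of the way along the stretch of the path in which the bonds change, the electronic energy at B3LYP-D3(BJ)/def2-SVP in the gas phase lies 9.8 kcal/mol below the minimum at the reactant end of the path; C4-N9 measures 2.26 Å (bond order 0.10), N5-C1 measures 2.29 Å (0.11).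

The path goes on beyond the point at 76% of that stretch: the energy there is still 25.2 kcal/mol above the minimum at the product end of the path. The whole step comes with a -35.0 kcal/mol reaction energy between the minima at the two ends of the path, in electronic energy at B3LYP-D3(BJ)/def2-SVP in the gas phase.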